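Can the barrier tell the E-alkene from the Z-alkene here? I start with the structure: `Cl[C:1][CH2:2]Cc1ccccc1`. I read it atom by atom. C1 carries the chlorine and one bond to C2, and nothing else is drawn on it. C2 carries H2, a second hydrogen and a methylene group. That methylene group links to the phenyl ring, with its six carbon atoms as drawn. C1 bears no hydrogen in this drawing. H2 is the atom that moves.

I write out the two ways. One is the E-alkene path, `Cl[C:1][CH2:2]Cc1ccccc1>>Cl/[CH:1]=[CH:2]/Cc1ccccc1`. The other is the Z-alkene path, `Cl[C:1][CH2:2]Cc1ccccc1>>Cl/[CH:1]=[CH:2]\Cc1ccccc1`. I lay the two drawings side by side. The reacting atoms are the same. H2-C1 forms. H2-C2 breaks. C2-C1 rises to a double bond. In both products C1 ends up with the chlorine and a hydrogen. C2 ends up with one hydrogen and the methylene group. The fork lies in the name alone: E on one path, Z on the other.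

Three things stay open. How long are the two changing bonds at each transition state? What barrier does each path have? And what, if anything, sets the two transition states apart?

I take the E-alkene path now. Its transition state has H2-C1 at 1.32 Å and H2-C2 at 1.31 Å at the E-alkene transition state. I move to the Z-alkene path. Here the optimised structure has H2-C1 at 1.36 Å and H2-C2 at 1.28 Å at the Z-alkene transition state.

How far along is each path at that point? I fix my terms for progress: the bond orders are of Wiberg's kind, in the IAO basis, at B3LYP-D3(BJ)/def2-SVP. As for the position on the path, the transition state is central in both paths.

Now the energies. Both paths set out from the one structure I began with. The level is ωB97M-V/def2-TZVP//B3LYP-D3(BJ)/def2-SVP in the gas phase and the energies are given in electronic energy, unless something else is named; a barrier is counted from the reactant at its lowest located minimum. How high is each barrier? Side by side in the calculation, the barrier in electronic energy above the reactant at its lowest located minimum at ωB97M-V/def2-TZVP//B3LYP-D3(BJ)/def2-SVP in the gas phase on the Z-alkene path, 8.6 kcal/mol, and that on the E-alkene path, 8.9 kcal/mol, are about the same. How wide is the gap? The barrier in electronic energy above the reactant at its lowest located minimum at ωB97M-V/def2-TZVP//B3LYP-D3(BJ)/def2-SVP in the gas phase of the E-alkene path and that of the Z-alkene path lie 0.3 kcal/mol apart, which counts as about the same. Now the verdict: the Z-alkene path and the E-alkene path lie too close to name a winner.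

What sets the two transition states apart? I take the forming bond across the paths. H2-C1 at the Z-alkene transition state, 1.36 Å, is longer than that bond at the E-alkene transition state, 1.32 Å. Next I look inside each path. On the E-alkene path, H2-C1 at the E-alkene transition state, 1.32 Å, and H2-C2, 1.31 Å, are about the same. On the Z-alkene path, H2-C1 at the Z-alkene transition state, 1.36 Å, is longer than H2-C2, 1.28 Å. I check the remaining measures of the two structures. The two paths are about the same in the H2-C2 distance, the mean share of their change in bond order that the two forming and breaking bonds have made and the synchronicity, all at the transition state.

What about the two alkenes themselves? The reaction energy in electronic energy between the separate, relaxed molecules of the two sides at ωB97M-V/def2-TZVP//B3LYP-D3(BJ)/def2-SVP in the gas phase on the Z-alkene path, -58.8 kcal/mol, and that on the E-alkene path, -58.5 kcal/mol, are about the same. One question remains: how do the barriers look at the level of the geometry? The barrier in electronic energy above the reactant at its lowest located minimum at B3LYP-D3(BJ)/def2-SVP in the gas phase on the Z-alkene path, 8.6 kcal/mol, is lower than that on the E-alkene path, 10.4 kcal/mol.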